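`N#CCS(=O)(=O)[N:4]=[S@@:2](c1ccccc1)[CH2:7][CH:1]=[CH2:5]`

A: S2 carries a phenyl group, an allyl chain attached through C7, and a double bond to N4. N4 bears a sulfonyl group, and the sulfonyl sulfur carries a methylene group with a cyano group on it.

B: Draw the change.

A: The step as drawn is `N#CCS(=O)(=O)[N:4]=[S@@:2](c1ccccc1)[CH2:7][CH:1]=[CH2:5]>>N#CCS(=O)(=O)[N:4]([CH2:5][CH:1]=[CH2:7])[S:2]c1ccccc1`. As drawn, from left to right, this step is a [2,3] rearrangement of an allyl sulfilimine to an N-allyl sulfenamide.

B: Which bonds change?

A: C5-N4 forms and C7-S2 breaks. C1-C7 rises to a double bond and C5-C1 drops to a single bond.

B: What would one expect of the climb, from the structures alone?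

A: The forecaster pictured the sulfur-nitrogen link as a polarized, ylide-like bond with negative character on N4. It reasoned that the sulfonyl and cyano groups would temper that nitrogen without preventing the shift. The bond from sulfur to the allylic carbon should be weak and easy to stretch. The phenyl group was thought to stabilize the sulfur as it gives up the allyl group.

B: And the far end of the path?

A: The forecaster argued that a weak carbon-sulfur bond and a formally hypervalent sulfur-nitrogen link would give way to a strong carbon-nitrogen bond and a normal sulfur-nitrogen single bond. It expected the step to run downhill.

B: Now the calculation. How high is the saddle point?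

A: Unless something else is named, an energy here is an electronic energy at ωB97M-V/def2-TZVP on geometries from B3LYP-D3(BJ)/def2-SVP in the gas phase and a barrier is counted from the reactant at its lowest located minimum. The calculation gives a barrier of 19.0 kcal/mol in electronic energy above the reactant at its lowest located minimum at ωB97M-V/def2-TZVP//B3LYP-D3(BJ)/def2-SVP in the gas phase. As to the climb, the blind forecast of 20.0 kcal/mol for the barrier in electronic energy above the reactant at its lowest located minimum at ωB97M-V/def2-TZVP//B3LYP-D3(BJ)/def2-SVP in the gas phase proved 1.0 kcal/mol too high, which counts as a hit.

B: Take that bare electronic energy as the start. What comes with the zero-point term?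

A: That kind of energy carries a barrier of 18.2 kcal/mol in electronic energy with zero-point energy above the reactant at its lowest located minimum at ωB97M-V/def2-TZVP//B3LYP-D3(BJ)/def2-SVP in the gas phase.

B: Enthalpy?

A: Enthalpy gives a barrier of 17.9 kcal/mol in enthalpy above the reactant at its lowest located minimum at ωB97M-V/def2-TZVP//B3LYP-D3(BJ)/def2-SVP in the gas phase.

B: And the next kind along?

A: The harmonic treatment gives a barrier of 18.3 kcal/mol in free energy (harmonic, 1 atm) above the reactant at its lowest located minimum at ωB97M-V/def2-TZVP//B3LYP-D3(BJ)/def2-SVP in the gas phase. The treatment of low modes after Grimme gives a barrier of 18.4 kcal/mol in free energy (low modes after Grimme, 1 atm) above the reactant at its lowest located minimum at ωB97M-V/def2-TZVP//B3LYP-D3(BJ)/def2-SVP in the gas phase.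

B: What is the standard state in a free energy?

A: The standard state names the reference at which each species of a free energy is counted, and for dissolved species that reference is a fixed molar concentration. With that reference the harmonic treatment gives a barrier of 18.3 kcal/mol in free energy (harmonic, 1 M) above the reactant at its lowest located minimum at ωB97M-V/def2-TZVP//B3LYP-D3(BJ)/def2-SVP in the gas phase. The Grimme treatment there gives a barrier of 18.4 kcal/mol in free energy (low modes after Grimme, 1 M) above the reactant at its lowest located minimum at ωB97M-V/def2-TZVP//B3LYP-D3(BJ)/def2-SVP in the gas phase.

B: Where does the step lead?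

A: The calculation finds a -16.0 kcal/mol reaction energy in electronic energy between the reactant and the product, each at its lowest located minimum at ωB97M-V/def2-TZVP//B3LYP-D3(BJ)/def2-SVP in the gas phase. The blind forecast of -15.0 kcal/mol for the reaction energy in electronic energy between the reactant and the product, each at its lowest located minimum at ωB97M-V/def2-TZVP//B3LYP-D3(BJ)/def2-SVP in the gas phase proved 1.0 kcal/mol too high, which counts as a hit. The path shows a -11.5 kcal/mol reaction energy in electronic energy between the minima at the two ends of the path at ωB97M-V/def2-TZVP//B3LYP-D3(BJ)/def2-SVP in the gas phase. The same path has a -20.3 kcal/mol reaction energy in electronic energy between the minima at the two ends of the path at B3LYP-D3(BJ)/def2-SVP in the gas phase.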